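`COC(=O)[c:2]1oc(=O)[cH:5][cH:6][cH:7]1.C[C:3]#[CH:4]`

The bonds to be made and broken, among the labelled atoms C2 to C7, are read from the reaction as drawn: `COC(=O)[c:2]1oc(=O)[cH:5][cH:6][cH:7]1.C[C:3]#[CH:4]>>COC(=O)[C@:2]12OC(=O)[C@H:5]([CH:6]=[CH:7]1)[CH:4]=[C:3]2C`. The step drawn here, read from left to right, is a Diels-Alder reaction of a 2-pyrone with an alkyne. C5-C4 and C2-C3 form, and no bond breaks. The pyrone is a six-membered ring of five carbons and one oxygen, and one of the carbons is a ring carbonyl carbon. Its methyl ester group stands on C2, the ring carbon bonded to the ring oxygen, while C5, bonded to the ring carbonyl carbon, carries hydrogen. The alkyne is propyne, with the methyl group on C3 and hydrogen on C4. The new bond C2-C3 joins the ester-bearing carbon to the methyl-bearing carbon, and the new bond C5-C4 joins two carbons that each carry hydrogen. The single product is a bridged bicyclic lactone with C2 and C5 as bridgeheads, linked by three two-atom bridges: C7 and C6, C3 and C4, and the ring oxygen with the carbonyl carbon. C6-C7 rises to a double bond. C5-C6 and C7-C2 drop to single bonds. C4-C3, a triple bond in propyne, is a double bond in the product. The geometries come from B3LYP-D3(BJ)/def2-SVP and stay the same at both levels; the comparison is of electronic energies in the gas phase; each reaction energy is taken between the separate, relaxed molecules of the two sides. From B3LYP-D3(BJ)/def2-SVP to B3LYP-D3(BJ)/def2-TZVP this step's reaction energy goes from -33.6 kcal/mol to -26.9 kcal/mol: the reaction energy shifts by +6.7 kcal/mol. In this class, with 389 steps counted, the median shift is +7.0 kcal/mol and eight of ten fall between +6.3 kcal/mol and +8.0 kcal/mol; this step, one of those counted, lies inside that span. For a further step of this class, the estimate of the reaction energy at B3LYP-D3(BJ)/def2-TZVP is the value at B3LYP-D3(BJ)/def2-SVP plus 7.0 kcal/mol, usually to within 1.0 kcal/mol, that span's farthest reach from its median; it is the shift's spread that the margin measures: how near either level comes to the true value is another matter. Worked on this step, -33.6 kcal/mol plus 7.0 kcal/mol makes -26.6 kcal/mol; the value computed at B3LYP-D3(BJ)/def2-TZVP is -26.9 kcal/mol, 0.3 kcal/mol away, inside the margin.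

How often such an estimate holds was counted on some computed cases of the class; for further cases it may hold less often.

B3LYP-D3(BJ)/def2-TZVP puts this step's reaction energy too high: on the same geometries ωB97M-V/def2-TZVP gives -37.0 kcal/mol.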